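The bonds to be made and broken carry the atom labels of `CC(C)C[c:4]1[n:1][s:7][c:5](=O)[o:8]1>>CC(C)C[C:4]#[N+:1][S-:7].O=[C:5]=[O:8]`. The step drawn here, read from left to right, is a loss of carbon dioxide from a 1,3,4-oxathiazol-2-one to a nitrile sulfide. Two bonds break, C4-O8 and S7-C5, and no pair of atoms that stands unbonded on the left is joined on the right. The left side is a single neutral molecule, a five-membered ring of C4, N1, S7, C5 and O8, with no formal charge on any ring atom. C4 carries an isobutyl group, bonded through its methylene carbon. C5 carries a carbonyl oxygen outside the ring. The right side holds two molecules. One is carbon dioxide, in which C5 has only its two oxygens as neighbours; C5-O8 rises to a double bond, and the carbonyl oxygen keeps its double bond to C5. The other is the nitrile sulfide, an open chain. Its C4 has two neighbours, the methylene carbon and N1, and C4-N1 is drawn as a triple bond. N1 bears a formal positive charge. S7 is the end atom of this chain, bonded to N1 alone, and bears a formal negative charge. The energies are electronic, in the gas phase; the geometries come from B3LYP-D3(BJ)/def2-SVP and stay the same at both levels; by reaction energy is meant the difference between the separate, relaxed molecules of the two sides. From B3LYP-D3(BJ)/def2-SVP to B3LYP-D3(BJ)/def2-TZVP this step's reaction energy goes from 15.0 kcal/mol to 12.3 kcal/mol; the shift is -2.7 kcal/mol. In this class, with 261 steps counted, the median shift is -2.9 kcal/mol, with eight of ten between -3.2 kcal/mol and -2.2 kcal/mol; this step, one of those counted, lies inside that span. With a further step of this class in hand, the estimate of the reaction energy at B3LYP-D3(BJ)/def2-TZVP is the value at B3LYP-D3(BJ)/def2-SVP less 2.9 kcal/mol, give or take 0.7 kcal/mol (how far the span above reaches from its median); such a margin covers the move from one level to the other and says nothing of the error left at the second. This step by the rule: 15.0 kcal/mol less 2.9 kcal/mol comes to 12.1 kcal/mol, where B3LYP-D3(BJ)/def2-TZVP gives 12.3 kcal/mol; 0.2 kcal/mol apart, inside the margin.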